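`FC(F)[C:6]#[N+:4][S-:8].C/[N:9]=[CH:2]/CC(F)F`

How far does one group on C6, cyanomethyl swapped for difluoromethyl, move the barrier to this ring closure?

The difluoromethyl reaction as drawn, for later reference: `FC(F)[C:6]#[N+:4][S-:8].C/[N:9]=[CH:2]/CC(F)F>>C[N:9]1[C:6](C(F)F)=[N:4][S:8][C@@H:2]1CC(F)F`. The two varied molecules are `FC(F)C#[N+][S-]` and `N#CCC#[N+][S-]`, and each meets the same second molecule, `C/[N:9]=[CH:2]/CC(F)F`. Everything else stays put: same new bonds, same ring atoms, same substituent on C2.

Reading the drawing: C6-N9 forms and S8-C2 forms in the same step, C6-N4 drops from a triple to a double bond, and N9-C2 drops to a single bond. The product holds a five-membered ring. The varied group sits directly on C6, an atom that gains a bond here. S8 is two bonds away from C6, through N4, and C2 is the atom that S8 reaches.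

My questions for the calculation: how big is the effect on the barrier? Does C6-N9, the new bond at the carbon carrying the group, look any different between the members at the transition state? And what about S8-C2, at the far side of the ring? Does the end of the step differ?

Convention for these notes: energies are given in electronic energy at ωB97M-V/def2-TZVP//B3LYP-D3(BJ)/def2-SVP in the gas phase, unless something else is named, and a barrier is counted from the separated molecules. Now the barrier itself: going from the cyanomethyl member to the difluoromethyl member raises the barrier in electronic energy above the separated molecules at ωB97M-V/def2-TZVP//B3LYP-D3(BJ)/def2-SVP in the gas phase by 1.7 kcal/mol, from -1.3 kcal/mol to 0.4 kcal/mol.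

On to the saddle points, C6-N9 then S8-C2. Definition to keep in mind: bond orders are Wiberg bond orders in the IAO basis, at B3LYP-D3(BJ)/def2-SVP. For where each member sits on its path, the transition state is early in both members. Setting the two optimised structures side by side, the two members are about the same in the C6-N9 distance, the S8-C2 distance, the mean share of their change in bond order that the two forming bonds have made and the synchronicity, all at the transition state.

Next, the end of the path, with the two ring products `CN1C(C(F)F)=NS[C@@H]1CC(F)F` and `CN1C(CC#N)=NS[C@H]1CC(F)F`. For these, the reaction energy in electronic energy between the separate, relaxed molecules of the two sides at ωB97M-V/def2-TZVP//B3LYP-D3(BJ)/def2-SVP in the gas phase for the cyanomethyl member, -55.9 kcal/mol, and that for the difluoromethyl member, -56.1 kcal/mol, are about the same.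

Final check on the barrier, to read beside the earlier pair of values: the barrier in electronic energy above the separated molecules at B3LYP-D3(BJ)/def2-SVP in the gas phase for the cyanomethyl member, -6.4 kcal/mol, is lower than that for the difluoromethyl member, -4.0 kcal/mol.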